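Which bonds change in this tetrazole, and what stands on each side of the step?

Start with the groups at the reacting atoms in `C[n:3]1[n:6][n:4][c:7](C2OCCO2)[n:9]1>>C[N-:3][N+:9]#[C:7]C1OCCO1.[N:6]#[N:4]`: a methyl group stands on N3, and a dioxolanyl group stands on C7, attached through the ring carbon that carries both oxygens. The step drawn here, read from left to right, is a loss of dinitrogen from a 2-substituted tetrazole to a nitrile imine.

The left side is one molecule, `C[n:3]1[n:6][n:4][c:7](C2OCCO2)[n:9]1`. Its tetrazole is a five-membered ring of four nitrogens and one carbon. The dioxolane is a second five-membered ring, with two oxygens and three carbons. The tetrazole ring runs N3, N6, N4, C7, N9 and back to N3, and N4, N6 and N9 carry no substituent.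

The right side holds two molecules. One is dinitrogen, `[N:6]#[N:4]`, built from N6 and N4, which are joined there by a triple bond. The other is the nitrile imine `C[N-:3][N+:9]#[C:7]C1OCCO1`. Two ring bonds are gone: C7-N4 breaks and N3-N6 breaks. No pair of atoms that stands apart on the left is joined on the right. C7-N9 is drawn as a triple bond in the nitrile imine. N3 bears a negative formal charge there, and N9 bears a positive one. N3 has the methyl carbon and N9 as its two neighbours, and C7 has N9 and the dioxolanyl carbon.

The energies are electronic, in the gas phase; reaction energies are differences between the separate, relaxed molecules of the two sides; one set of geometries, optimised at B3LYP-D3(BJ)/def2-SVP, serves both levels. This step's reaction energy is 24.3 kcal/mol at M06-2X/def2-TZVP and 27.2 kcal/mol at ωB97M-V/def2-TZVP, a shift of +2.9 kcal/mol. For this class (274 counted steps), the same change of level shifts the reaction energy by +3.6 kcal/mol in the median, by +3.0 kcal/mol to +5.4 kcal/mol in eight of ten; among those counted, this step lies under that span. On a further step of the class, add 3.6 kcal/mol to the value at M06-2X/def2-TZVP, and the result estimates its reaction energy at ωB97M-V/def2-TZVP, with a margin of 1.8 kcal/mol (how far the span above reaches from its median); what the margin covers is the shift's spread among the counted steps, not the error of either level. This step by the rule: 24.3 kcal/mol plus 3.6 kcal/mol comes to 27.9 kcal/mol, against 27.2 kcal/mol at ωB97M-V/def2-TZVP; 0.7 kcal/mol apart, inside the margin; since the margin is the span's longer side, a step beyond the end nearer the median can still lie inside it.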